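The reaction as drawn is `N=[CH2:7].C=[CH:9][O:8]N>>C=[CH2:9].[H]/N=[CH:7]\[O:8]N`. On the left, C7 is the carbon of `[CH2:7]=N`: it is double-bonded to a nitrogen and carries H7 and one further hydrogen. C9 belongs to `C=[CH:9][O:8]N`: it is double-bonded to a methylene end and carries O8, and O8 is bonded in turn to a nitrogen with two hydrogens. On the right, C9 is a carbon of `C=[CH2:9]`, and C7 stands in `[H]/N=[CH:7]\[O:8]N`, bonded to its nitrogen and to O8. So H7 and O8 trade places between the two carbons. C9-H7 forms and O8-C7 forms, while C7-H7 breaks and C9-O8 breaks. The reacting atoms form a ring of four atoms at the transition state.

From these structures one would expect the hydrogen shift to be the difficult part, since C9, next to an oxygen, should resist taking up a hydride-like hydrogen. The forecaster reasoned that C7 should welcome the arriving oxygen. It reasoned that the nitrogen on O8 would help neither carbon. The forecaster judged that the geometric demands of the exchange would keep the transition state near the middle. The forecaster reasoned that the light, mobile hydrogen would move first. That shift should leave negative charge on C9 and positive character on C7. The forecaster expected this charge pattern to loosen C9-O8, and O8 would close onto C7 only afterwards. The path should then run as a hydrogen transfer followed by an oxygen migration.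

For the numbers ahead, the level is B3LYP-D3(BJ)/def2-SVP in the gas phase and the energies are given in electronic energy, unless something else is named; a barrier is counted from the complex of the two partners. Likewise, bond orders are Wiberg bond orders in the IAO basis. For H7 and O8, the atoms that change partners, 1% into the stretch of the path in which the bonds change, the electronic energy at B3LYP-D3(BJ)/def2-SVP in the gas phase stands at 33.9 kcal/mol above the complex of the two partners; C9-H7 is 2.03 Å long (bond order 0.02), O8-C7 is 2.10 Å long (0.09), C7-H7 is 1.10 Å long (0.91), C9-O8 is 1.39 Å long (1.01).

Where does the transition state lie? The transition state comes at 44% of the stretch of the path in which the bonds change. The blind forecast that the transition state would be central holds: the four forming and breaking bonds have made 53% of their change in bond order at the transition state, on average: by that measure (under 40% early, over 60% late) it is central; where it lies on the way, in per cent of the stretch, is another measure.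

How high is that point? The calculation finds a barrier in electronic energy above the complex of the two partners at ωB97M-V/def2-TZVP//B3LYP-D3(BJ)/def2-SVP in the gas phase that comes to 95.4 kcal/mol. Beside it stands a barrier in electronic energy above the complex of the two partners at B3LYP-D3(BJ)/def2-SVP in the gas phase that comes to 88.5 kcal/mol. The blind forecast of 42.0 kcal/mol for the barrier in electronic energy above the complex of the two partners at B3LYP-D3(BJ)/def2-SVP in the gas phase came out 46.5 kcal/mol too low.

Do C9-O8 and O8-C7 change one after the other? The blind forecast that C9-O8 would change before O8-C7 along the path stays open: the calculation does not settle it. For those two bonds, C9-O8 reaches half of its change at 48% of the stretch of the path in which the bonds change, and O8-C7 reaches half of its change at 50% of that stretch. The blind forecast that the path would run in two stages does not hold: the path has a single stage.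

For C7-H7 and C9-H7, the two bonds of H7, 50% into the stretch of the path in which the bonds change, the electronic energy at B3LYP-D3(BJ)/def2-SVP in the gas phase stands at 86.3 kcal/mol above the complex of the two partners; C9-H7 is 1.18 Å long (bond order 0.72), O8-C7 is 1.80 Å long (0.52), C7-H7 is 1.63 Å long (0.18), C9-O8 is 1.69 Å long (0.51). The point at 50% of that stretch is not the path's end: its energy stands 92.0 kcal/mol above the minimum at the product end of the path. The step has a reaction energy of -5.7 kcal/mol in electronic energy between the minima at the two ends of the path at B3LYP-D3(BJ)/def2-SVP in the gas phase.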